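Student: Which bonds change when the substrate meets the methyl vinyl ether, and what is the barrier?

Tutor: Begin with the groups on the reacting atoms, as drawn: `c1(OC)c(-c2nnc(NC(=O)c3ccc(cc3)-[c:5]3[n:6][n:10][c:2]([n:9][n:4]3)C)s2)cccc1OC.[CH:7](=[CH2:8])OC>>c1(NC(=O)c2ccc(cc2)[C@:5]23[CH2:8][C@@H:7]([C@:2](C)([N:10]=[N:6]2)[N:9]=[N:4]3)OC)nnc(-c2c(OC)c(ccc2)OC)s1`. The ring of the substrate runs C5, N6, N10, C2, N9, N4. C2 carries a methyl group, and C5 carries a benzene ring that links on to the amide. In the methyl vinyl ether, C7 carries the methoxy group and C8 is the methylene end.

The reaction is a cycloaddition of an alkene to a tetrazine, as far as the bicycle that still holds nitrogen.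

Two bonds form: C5-C8 joins the ring carbon bearing the benzene ring to the methylene end, and C2-C7 joins the methyl-bearing carbon to the methoxy-bearing one. In the product, C8-C7 has dropped to a single bond, while N6-N10 and N9-N4 have risen to double bonds.

Now the open questions. How long are the two new bonds at the saddle point? The calculation finds lengths of 2.00 Å for C5-C8 and 2.20 Å for C2-C7 in the transition state. Beside these stand C5-C8 at 1.55 Å in the path's last minimum and C2-C7 at 1.56 Å at the path's end.

How far has each bond changed at the saddle point? For the numbers that come next, GFN2-xTB provided charges and Wiberg bond orders. The new bonds show a C5-C8 bond order of 0.41 in the transition state and a C2-C7 bond order of 0.25. The alkene bond of the ether shows a C8-C7 bond order of 1.43. Around C5, the ring has a C5-N6 bond order of 1.19 and a C5-N4 bond order of 1.18. Around C2, it has an N10-C2 bond order of 1.24 and a C2-N9 bond order of 1.24. The two nitrogen-nitrogen bonds show an N6-N10 bond order of 1.54 and an N9-N4 bond order of 1.56.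

Does charge move between the partners? Here the methyl vinyl ether has given up electron density at the saddle point, and the substrate has taken up electron density at the saddle point.

Now your second question: how high does the barrier lie?

The source of structures and energies is a neural network potential named OrbMol v2. The potential approximates ωB97M-V with def2-TZVPD. Geometries and energies both include a correction from a small network trained on like steps at the potential's target DFT level. For the energies, barriers count from the two partners' complex, in gas-phase electronic energy. The climb comes out as a barrier of 21.7 kcal/mol. One arrangement and conformer of the partners was followed, and a lower one is not ruled out.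

And where does the step finish? The calculation puts the product side at a -10.4 kcal/mol reaction energy, between the minima at either end.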